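The question is which bonds change in the step `F[C:6](=[CH2:1])[CH:4]=[O:5].C1C[CH:3]=[CH:9]O1>>F[C:6]1=[CH:4][O:5][C@@H:9]2OCC[C@@H:3]2[CH2:1]1`, and how high its barrier stands in two kinds of calculation. In the open-chain molecule `[CH2:1]=[C:6](F)[CH:4]=[O:5]`, a fluorine sits on C6, and two unsaturated arms meet at that carbon: a methylene end, C1, joined to C6 by a double bond, and an aldehyde carbon, C4, which bears one hydrogen and is joined to O5 by a double bond. In the cyclic molecule `[CH:3]1=[CH:9]OCC1`, a five-membered ring with one oxygen, the double bond joins C3 and C9. C9 carries the ring oxygen and one hydrogen; C3 carries a ring methylene group and one hydrogen. As drawn, from left to right, this step is a hetero-Diels-Alder reaction of a heterodiene with an alkene. The four atoms C1, C6, C4 and O5 make up the heterodiene, and C3 and C9 are the two alkene carbons. Two bonds form: C1-C3 joins the methylene end to the ring carbon next to the ring methylene group, and O5-C9 joins the aldehyde oxygen to the ring carbon that already carries an oxygen. C1-C6 drops to a single bond, C4-O5 drops to a single bond, and C3-C9 drops to a single bond, while C6-C4 rises to a double bond. At the saddle point the reacting atoms form a ring of six atoms, and the transition state is endo. The product `F[C:6]1=[CH:4][O:5][C@@H:9]2OCC[C@@H:3]2[CH2:1]1` holds a new six-membered ring with O5 in it, fused to the five-membered ring at C3 and C9. C9 now bears two oxygens and one hydrogen, C3 bears C1, and the fluorine on C6 stands on the new double bond to C4, which bears O5 and its hydrogen. Barriers from the separated molecules, in electronic energy, in the gas phase, on geometries optimised at B3LYP-D3(BJ)/def2-SVP. This step's barrier reads 18.7 kcal/mol at B3LYP/def2-SVP and 11.0 kcal/mol at B3LYP-D3(BJ)/def2-SVP, a move by -7.7 kcal/mol. Of its class 153 steps are computed alike: for them that move has a median of -7.4 kcal/mol, and eight of ten lie between -8.5 kcal/mol and -6.5 kcal/mol: this step lies inside that span. What to allow for on a next step of this class computed alike: 1.1 kcal/mol around the barrier at B3LYP/def2-SVP with the class's median added, as in eight of ten or more of these steps. This step's own sum, 11.3 kcal/mol, misses its barrier at B3LYP-D3(BJ)/def2-SVP by 0.3 kcal/mol: within the allowance; taken as it is, the barrier at B3LYP/def2-SVP misses that at B3LYP-D3(BJ)/def2-SVP by 7.7 kcal/mol; this step is itself among the 153 steps counted.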